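Problem. For the step `N#[C:3][CH2:6][C:1](=O)[NH:8]N>>O=[C:1]=[CH2:6].N#[C:3][NH:8]N`, how high is the barrier, and is the transition state early, central or late? The convention for the answer is this: what follows is electronic energy at B3LYP-D3/TZVP in the gas phase wherever nothing else is named, with each barrier counted from the reactant as the data set optimised it on its own. The RGD1 data set reports no path followed from this saddle point at a DFT level; it assigned the saddle point to this reaction with a trained classifier; the energies, at B3LYP-D3/TZVP, are the set's own, and the bond orders and charges are ours, at B3LYP-D3(BJ)/def2-SVP on the set's geometries.

Solution. The drawn structures say which bonds are at stake. In the reactant `N#[C:3][CH2:6][C:1](=O)[NH:8]N` the methylene carbon C6 carries the cyano carbon C3 and the carbonyl carbon C1, and C1 is bonded to the hydrazide nitrogen N8. In the products `[CH2:6]=[C:1]=O` and `N#[C:3][NH:8]N` the cyano group sits on N8. So N8-C3 forms, C6-C3 breaks and N8-C1 breaks, and in the ketene C6-C1 rises to a double bond. The four atoms C1, C6, C3 and N8 make up the ring of the transition state. The oxygen, the nitrile nitrogen and the terminal amino nitrogen stand outside that ring.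

The question of the barrier comes next. The forecaster reasoned that a ring of four reacting atoms is an unfavourable arrangement and that the linear cyano group could assist only in part. It reasoned further that the stabilisation of the amide would have to be given up and that a high-energy cumulene would be made. The forecaster judged that N8 should attack the nitrile carbon fairly readily and that the carbonyl oxygen would help C1 to rehybridise. From these points it expected a barrier above that of a pericyclic step with a wider ring.

For this case the calculation gives a barrier in electronic energy at B3LYP-D3/TZVP in the gas phase (above the reactant as the data set optimised it on its own) that comes to 86.3 kcal/mol. On the barrier: the blind forecast of 62.0 kcal/mol for the barrier in electronic energy at B3LYP-D3/TZVP in the gas phase (above the reactant as the data set optimised it on its own) was 24.3 kcal/mol too low. Between the two sides the calculation gives a 44.8 kcal/mol reaction energy in electronic energy at B3LYP-D3/TZVP in the gas phase (between the molecules of the two sides, each as the data set optimised it on its own). The way back has a 41.5 kcal/mol reverse barrier in electronic energy at B3LYP-D3/TZVP in the gas phase (above the separate products, each as the data set optimised it on its own).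

Now the geometry of the saddle point. The forecaster thought that the ketene part would be largely formed there, so the amide bond should be stretched strongly. It also reasoned that the attack of nitrogen on the nitrile carbon would precede the release of C6, so the new bond should be advanced but incomplete.

The calculated saddle point shows 1.50 Å for N8-C3 and 1.92 Å for C6-C3 and 1.74 Å for N8-C1 at the transition state. On the new bond: the forecast of 1.70 Å for N8-C3 was 0.20 Å too long. On the amide bond: the forecast of 1.95 Å for N8-C1 was 0.21 Å too long.

What remains is the kind of transition state, and that calls for bond orders. A word on what they mean here: the bond orders are of Wiberg's kind, in the IAO basis and the charges are IAO charges, at B3LYP-D3(BJ)/def2-SVP on the data set's geometries. On how far each bond has come: N8-C3 stands at 70% of its change in bond order at the transition state, C6-C3 stands at 56% of its change in bond order, and N8-C1 stands at 44% of its change in bond order. The bond of the ketene part appears as C6-C1 with a bond order of 1.25. The ketene part is thus less fully formed than the forecaster expected. For the three bonds as a set, the three forming and breaking bonds have made 57% of their change in bond order on average, and the calculation gives a synchronicity of 0.88 at the transition state. On the position of the saddle point: the transition state is central.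

In short: a barrier of 86.3 kcal/mol in electronic energy at B3LYP-D3/TZVP in the gas phase (above the reactant as the data set optimised it on its own); a central transition state.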